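Bonds to make and break, reading from `C[c:1]1nc[cH:9][n:3][n:2]1.COC(C)(C)[C:6]#[CH:8]>>COC(C)(C)[c:6]1[c:1](C)nc[cH:9][cH:8]1.[N:3]#[N:2]`: C1-C6 and C9-C8 form, C1-N2 and N3-C9 break. As drawn, from left to right, this step is a Diels-Alder reaction of a triazine or pyridazine with an alkyne in which dinitrogen leaves in the same kinetic step. From the saddle point the path followed at this level leads down to the aromatic ring and dinitrogen and passes the bicyclic adduct's geometry without stopping at a minimum. The triazine `C[c:1]1nc[cH:9][n:3][n:2]1` is a six-membered ring with three nitrogens. N2 and N3 are bonded to each other, and the third nitrogen links C1 to an unlabelled ring carbon. C1 carries the methyl group and is bonded to N2; C9 carries one hydrogen and is bonded to N3 and to that unlabelled carbon. The alkyne `[CH:8]#[C:6]C(C)(C)OC` is terminal, with its triple bond between C6 and C8: C8 carries one hydrogen, and C6 carries a quaternary carbon bearing a methoxy group and two methyl groups. In the product `COC(C)(C)[c:6]1[cH:8][cH:9]cn[c:1]1C` the new six-membered ring is a pyridine, with C6-C8 now a ring bond. C1 bears the methyl group, its neighbour C6 bears the methoxy-substituted carbon, and C8 and C9 bear one hydrogen each. N2 and N3 depart as `[N:3]#[N:2]`, with N2-N3 now a triple bond. Gas phase, electronic energies, barriers from the separated molecules; the geometries come from B3LYP-D3(BJ)/def2-SVP. 26.3 kcal/mol at M06-2X/def2-TZVP, 25.8 kcal/mol at ωB97M-V/def2-TZVP: this step's barrier moves by -0.5 kcal/mol between the two. Computed alike, 296 steps of its class show a median move of -0.5 kcal/mol; eight of ten are found in the span from -1.0 kcal/mol to -0.1 kcal/mol: this step lies inside that span. At -0.5 kcal/mol the class's median move adds little, so the allowance matters most; the barrier at ωB97M-V/def2-TZVP of a next step computed alike is estimated by its barrier at M06-2X/def2-TZVP with the class's median added, give or take 0.5 kcal/mol: it held in eight of ten or more of these steps. Left as it stands, this step's 26.3 kcal/mol at M06-2X/def2-TZVP lies 0.5 kcal/mol from its barrier at ωB97M-V/def2-TZVP; after the median is added the sum, 25.8 kcal/mol, stands 0.0 kcal/mol away, within the allowance. This step belongs to the 296 steps counted.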